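The question: in the reaction `O=C1CC[N+:8](=[CH2:9])[N-:2]1.CC(=O)O[CH:1]=[CH2:4]>>CC(=O)O[C@@H:1]1[N:2]2C(=O)CC[N:8]2[CH2:9][CH2:4]1`, which bonds change, where does the transition state lie, and how high is the barrier?

Two new bonds have to be made, C9-C4 and N2-C1. No bond breaks as drawn: C9-N8 drops to a single bond, and C4-C1 drops to a single bond. As drawn, from left to right, this step is a 1,3-dipolar cycloaddition of an azomethine imine to an alkene.

The azomethine imine is `[CH2:9]=[N+:8]1CCC(=O)[N-:2]1`, drawn as a five-membered ring of two adjacent nitrogens, a carbonyl carbon and two methylene carbons. N8 carries the positive charge and a double bond to C9, a methylene carbon outside the ring. N2 carries the negative charge and is bonded to N8 and to the carbonyl carbon. The alkene is `[CH2:4]=[CH:1]OC(C)=O`. Its C1 bears the acetoxy group through oxygen, and C4 is the bare methylene end of the double bond. In the product `CC(=O)O[C@H:1]1[CH2:4][CH2:9][N:8]2CCC(=O)[N:2]12`, C9 is bonded to C4 and N2 to C1, so a new ring closes through N8. As drawn, the product holds two five-membered rings that share a nitrogen-nitrogen bond. The acetoxy group stays on C1, and the carbonyl group stays in the old ring.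

The level is B3LYP-D3(BJ)/def2-SVP in the gas phase, the energies are given in electronic energy and a barrier is counted from the complex of the two partners, unless something else is named. Bond orders are Wiberg bond orders in the IAO basis.

The atoms to watch along the path are C9 and C4 on one side and N2 and C1 on the other: at 1% of the stretch of the path in which the bonds change, the electronic energy at B3LYP-D3(BJ)/def2-SVP in the gas phase is 6.1 kcal/mol above the complex of the two partners, with C9-C4 at 2.80 Å (bond order 0.05), N2-C1 at 2.64 Å (0.05).

Where does the transition state lie? The transition state lies at 43% of the stretch of the path in which the bonds change. This saddle point has the exo shape in the calculation, with the acetoxy group as the reference group.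

How high does it stand? The climb comes out as a 14.3 kcal/mol barrier in electronic energy above the complex of the two partners at B3LYP-D3(BJ)/def2-SVP in the gas phase. Beside that figure stands a 16.8 kcal/mol barrier in electronic energy above the complex of the two partners at ωB97M-V/def2-TZVP//B3LYP-D3(BJ)/def2-SVP in the gas phase.

How far have the two forming bonds come at the transition state? The two forming bonds have made 34% of their change in bond order at the transition state, on average: by that measure (under 40% early, over 60% late) it is early; where it lies on the way, in per cent of the stretch, is another measure. Along the path the bonds change in one stage.

Turn once more to C9-C4 and N2-C1: at 99% of the stretch of the path in which the bonds change, the electronic energy at B3LYP-D3(BJ)/def2-SVP in the gas phase is 22.1 kcal/mol below the complex of the two partners, with C9-C4 at 1.55 Å (bond order 0.98), N2-C1 at 1.56 Å (0.91). The point at 99% of that stretch is not the path's end: its energy stands 9.9 kcal/mol above the minimum at the product end of the path. The calculation gives a reaction energy that comes to -32.0 kcal/mol in electronic energy between the minima at the two ends of the path at B3LYP-D3(BJ)/def2-SVP in the gas phase.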